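Look at the groups on the reacting atoms as drawn, with the whole step in view: `COC(=O)[C:3]1=[C:4](c2ccc(Br)cc2)[N:5](C)[C:8](=[O:7])[C:1]1=[O:2]>>COC(=O)[C:3](/[C:4](c1ccc(Br)cc1)=[N:5]/C)=[C:1]=[O:2].[C-:8]#[O+:7]`. The step drawn here, read from left to right, is a loss of carbon monoxide from a pyrrole-2,3-dione to an imidoylketene.

What does the reactant, `COC(=O)[C:3]1=[C:4](c2ccc(Br)cc2)[N:5](C)[C:8](=[O:7])[C:1]1=[O:2]`, carry? You see a ring of five atoms, running C1, C3, C4, N5, C8 and back to C1. C8 bears O7 as a carbonyl oxygen and stands between N5 and C1. C1 bears O2 as a second carbonyl oxygen and stands between C8 and C3. N5 carries a methyl group. C4 carries a phenyl ring with bromine in the para position, and C3 carries a methyl ester group, with a double bond joining C3 and C4.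

Which bonds break? N5-C8 breaks and C8-C1 breaks, in the same step, and these two bonds are the links of C8 to the ring. What becomes of C8? C8 and O7 are the carbon monoxide on the right, `[C-:8]#[O+:7]`, drawn with a triple bond, a negative formal charge on C8 and a positive one on O7.

And the other ring atoms? They form the open chain of `C/[N:5]=[C:4](/[C:3](=[C:1]=[O:2])C(=O)OC)c1ccc(Br)cc1`. N5-C4 rises to a double bond, and N5 is now an imine nitrogen bearing its methyl group. C3-C4 drops to a single bond. C1-C3 rises to a double bond. C1, with double bonds to C3 and O2, is the ketene carbon.

The level is B3LYP-D3(BJ)/def2-SVP throughout, and the kind of energy is electronic; nothing was optimised in a solvent model: the gas-phase geometries are kept, and the energy in such a model is computed on them as they are; every barrier is taken from the reactant at its lowest located minimum. In the gas phase this step's barrier is 45.7 kcal/mol; in a conductor-like polarizable continuum model of toluene it is 48.6 kcal/mol; the shift with the change of medium is +2.9 kcal/mol. In the class as counted, 245 steps, a median shift of +2.8 kcal/mol is found, and a span of +2.1 kcal/mol to +3.2 kcal/mol for eight of ten; this step belongs to those counted and lies within that span. Should a further step of the class come up, the estimate of the barrier in the conductor-like model of toluene is the value in the gas phase plus 2.8 kcal/mol; the margin on that is 0.7 kcal/mol, the farthest that the span runs from its median; the margin speaks of the shift alone and leaves open whether the continuum model is right. Taking this step as the case, 45.7 kcal/mol plus 2.8 kcal/mol is 48.5 kcal/mol, and the calculation in the conductor-like model of toluene has 48.6 kcal/mol; the two lie 0.1 kcal/mol apart, inside the margin; had nothing been added, 2.9 kcal/mol would lie between the two.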